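We have this step on the board: `COC(=O)C1CC[C:5](=[O+:3][O-:8])CC1>>COC(=O)C1CC[C:5]2(CC1)[O:3][O:8]2`. Start with the left side. C5 is a ring carbon with a methylene group on either side, and it carries O3, which bears the formal plus charge. O8 stands on O3 at the end of the chain and bears the formal minus charge. The carbon ring has six members, and a methyl ester group hangs on it. That group stands on the ring carbon three ring bonds away from C5.

Now the right side. C5-O8 forms, and C5-O3 drops to a single bond. The product carries a three-membered ring of one carbon and two oxygens, and both formal charges are gone. The step drawn here, read from left to right, is a closure of a carbonyl oxide to a dioxirane.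

How high is the saddle point on the way there? And when we say "the barrier", which kind of energy do we mean, and counted from where? We fix our terms: the level is ωB97M-V/def2-TZVP//B3LYP-D3(BJ)/def2-SVP in the gas phase, the energies are given in electronic energy and a barrier is counted from the reactant at its lowest located minimum, unless something else is named. The closure has a barrier of 19.3 kcal/mol in electronic energy above the reactant at its lowest located minimum at ωB97M-V/def2-TZVP//B3LYP-D3(BJ)/def2-SVP in the gas phase.

That bare electronic energy is our start, and we go one kind at a time. Zero-point energy is the vibrational energy that a molecule keeps even in its lowest vibrational state. With this term the closure shows a barrier of 18.8 kcal/mol in electronic energy with zero-point energy above the reactant at its lowest located minimum at ωB97M-V/def2-TZVP//B3LYP-D3(BJ)/def2-SVP in the gas phase. The barrier, counted from the reactant at its lowest located minimum, moves by 0.5 kcal/mol when electronic energy with zero-point energy takes the place of electronic energy at B3LYP-D3(BJ)/def2-SVP in the gas phase: the two values count as about the same.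

Enthalpy comes next, and the closure shows a barrier of 18.4 kcal/mol in enthalpy above the reactant at its lowest located minimum at ωB97M-V/def2-TZVP//B3LYP-D3(BJ)/def2-SVP in the gas phase. The barrier, counted from the reactant at its lowest located minimum, moves by 0.9 kcal/mol when enthalpy takes the place of electronic energy at B3LYP-D3(BJ)/def2-SVP in the gas phase: the two values count as about the same.

Then free energy in its harmonic form, where we write a barrier of 19.6 kcal/mol in free energy (harmonic, 1 atm) above the reactant at its lowest located minimum at ωB97M-V/def2-TZVP//B3LYP-D3(BJ)/def2-SVP in the gas phase. The barrier, counted from the reactant at its lowest located minimum, moves by 0.3 kcal/mol when free energy (harmonic, 1 atm) takes the place of electronic energy at B3LYP-D3(BJ)/def2-SVP in the gas phase: the two values count as about the same.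

What about the low modes? Treated after Grimme, they give a barrier of 19.3 kcal/mol in free energy (low modes after Grimme, 1 atm) above the reactant at its lowest located minimum at ωB97M-V/def2-TZVP//B3LYP-D3(BJ)/def2-SVP in the gas phase. The barrier, counted from the reactant at its lowest located minimum, moves by 0.0 kcal/mol when free energy (low modes after Grimme, 1 atm) takes the place of electronic energy at B3LYP-D3(BJ)/def2-SVP in the gas phase: the two values count as about the same.

And the standard state? The harmonic treatment now gives a barrier of 19.6 kcal/mol in free energy (harmonic, 1 M) above the reactant at its lowest located minimum at ωB97M-V/def2-TZVP//B3LYP-D3(BJ)/def2-SVP in the gas phase. The Grimme treatment gives a barrier of 19.3 kcal/mol in free energy (low modes after Grimme, 1 M) above the reactant at its lowest located minimum at ωB97M-V/def2-TZVP//B3LYP-D3(BJ)/def2-SVP in the gas phase.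

From where do we count? The step has one reactant, so the count starts on that one molecule. One zero is its lowest minimum, and the other is the minimum at the end of the path. The second starting point brings a barrier of 19.3 kcal/mol in electronic energy above the minimum at the reactant end of the path at ωB97M-V/def2-TZVP//B3LYP-D3(BJ)/def2-SVP in the gas phase.

Where does the step lead? The closure ends with a reaction energy of -25.8 kcal/mol in electronic energy between the minima at the two ends of the path at ωB97M-V/def2-TZVP//B3LYP-D3(BJ)/def2-SVP in the gas phase. The same closure shows a reaction energy of -21.1 kcal/mol in electronic energy between the minima at the two ends of the path at B3LYP-D3(BJ)/def2-SVP in the gas phase.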